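What can be read off the drawing before any energy is known? The chloro member is `C/[N+:1]([CH2-:9])=[CH:3]\c1ccc(F)cc1.Cl[C:6]#[CH:2]>>C[N:1]1[CH2:9][C:6](Cl)=[CH:2][C@@H:3]1c1ccc(F)cc1`. In the dipole, N1 carries a methyl group and stands between C9, a bare methylene end, and C3, which bears the fluorophenyl group and one hydrogen. As drawn, N1 has the positive charge and C9 the negative one. On the alkyne, C2 carries a hydrogen and C6 the chlorine. The drawing demands two new bonds, C3-C2 and C9-C6, and these close a five-membered ring. The methylthio member takes `[CH:2]#[C:6]SC` as its partner, with a methylthio group on C6 in place of the chlorine. The group that varies stands directly on C6, an atom of a new bond.

What should that exchange do? The forecaster reasoned that an electron-rich dipole would respond to how electron-poor the alkyne is. It expected chlorine to lower the alkyne's empty orbital by its inductive pull. It reasoned that the methylthio group would push those orbitals up as a better pi-donor. A methylthio group on C6 was thought to be more demanding than a chlorine atom. The forecaster concluded that the chloro member would have the lower barrier. It judged that neither group would be a strong acceptor, and it inferred a gap from that.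

Testing this takes energies, and here the level is ωB97M-V/def2-TZVP//B3LYP-D3(BJ)/def2-SVP in the gas phase, energies are told in electronic energy and a barrier is measured from the separated molecules, save where something else is named. The blind forecast that the chloro member would have the lower barrier does not hold: the barrier in electronic energy above the separated molecules at ωB97M-V/def2-TZVP//B3LYP-D3(BJ)/def2-SVP in the gas phase for the chloro member, -1.6 kcal/mol, is higher than that for the methylthio member, -4.9 kcal/mol. As for the size, the blind forecast of 2.0 kcal/mol for the gap by which the chloro member would lie below the other, both barriers taken in electronic energy above the separated molecules at ωB97M-V/def2-TZVP//B3LYP-D3(BJ)/def2-SVP in the gas phase, came out 5.3 kcal/mol too large. What, then, does the exchange at C6 do from one member to the other? The barrier in electronic energy above the separated molecules at ωB97M-V/def2-TZVP//B3LYP-D3(BJ)/def2-SVP in the gas phase of the methylthio member lies 3.3 kcal/mol below that of the chloro member.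

Next come the transition states, and by bond order is meant the Wiberg bond order in the IAO basis, at B3LYP-D3(BJ)/def2-SVP. The change sits on C6, and the bond to ask about is C9-C6. How does it stand against C3-C2 in the chloro member? At the transition state of the chloro member, C9-C6 and C3-C2 are about equally far along. And how do the two members compare in these bonds? The two members are about the same in the mean share of their change in bond order that the two forming bonds have made, the share of its change in bond order that C3-C2 has made, the share of its change in bond order that C9-C6 has made and the synchronicity, all at the transition state. Where on the path does the saddle point lie? The transition state is early in both members.

Where does the step end? The reaction energy in electronic energy between the separate, relaxed molecules of the two sides at ωB97M-V/def2-TZVP//B3LYP-D3(BJ)/def2-SVP in the gas phase for the methylthio member, -92.1 kcal/mol, is higher than that for the chloro member, -97.3 kcal/mol. And the two barriers at the geometry's own level? The barrier in electronic energy above the separated molecules at B3LYP-D3(BJ)/def2-SVP in the gas phase for the chloro member, -2.9 kcal/mol, is higher than that for the methylthio member, -6.3 kcal/mol.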